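I start where the forecaster started. The forecaster thought at once of a sigmatropic shift across a hexadiene frame, with six carbons trading partners in one go.

Let me lay the structures out before I go on. The reactant is `C/[CH:4]=[CH:5]/[CH2:9][CH2:8]/[CH:2]=[CH:6]/c1cccnc1`. C4 carries a methyl group. C6 carries the pyridyl ring. C9 and C8 are the two methylene carbons in the middle of the chain. The product is `C[C@@H:4]([CH:5]=[CH2:9])[C@@H:6](c1cccnc1)[CH:2]=[CH2:8]`. I read the changes off the drawing. C4-C6 forms. C9-C8 breaks. C5-C9 rises to a double bond. C8-C2 rises to a double bond. C4-C5 drops to a single bond. C2-C6 drops to a single bond. The six reacting atoms make a ring of six atoms at the saddle point, and its shape is a chair.

Now the reasoning from the structures alone. The forecaster reasoned that bond making and bond breaking would go hand in hand in such a ring. It thought that the two partial bonds should therefore come out alike in length. The forecaster argued that the pyridyl ring on C6 could steady partial radical character at that carbon. It reasoned that this would push the geometry toward a more dissociative arrangement, with C9-C8 expected to be stretched a touch beyond C4-C6. The methyl group on C4 was thought to matter only slightly for the geometry. The ring nitrogen, in the forecaster's view, would act only through the aryl conjugation. On the position along the path, the forecaster expected a transition state in the middle, neither reactant-like nor product-like.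

Then the barrier. The forecaster assumed that the unsubstituted parent reaction would set the scale. It reasoned that the aryl group should take something off that value, and that the methyl group would take off a bit further. The forecaster judged that the product, with its two terminal alkenes, should lie somewhat above the reactant, so that the barrier could not be expected to sink very much. That is the whole forecast. I commit to it and move to the calculation.

Geometry comes before anything else. I check that I am looking at a true saddle point: the optimised structure has a single imaginary frequency of 449i cm-1. Good. I take the forming bond. The saddle point shows C4-C6 measuring 2.16 Å at the transition state. On this distance, the forecast of 2.12 Å for C4-C6 is 0.04 Å shorter than the calculated value and counts as a hit. For scale, the finished bond is C4-C6 measuring 1.56 Å at the product end of the path.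

Next, the breaking bond. It starts as C9-C8 measuring 1.55 Å at the reactant end of the path. In the chair I find C9-C8 measuring 2.26 Å at the transition state. The forecast of 2.08 Å for C9-C8 is 0.18 Å shorter than the calculated value.

Lengths are one gauge. Bond orders are another, and I need a convention for them: charges are IAO charges and bond orders are Wiberg bond orders in the IAO basis, at B3LYP-D3(BJ)/def2-SVP. The two partial bonds carry a bond order of 0.42 for C4-C6 at the transition state and a bond order of 0.34 for C9-C8. I go round the rest of the ring. The two bonds that gain double-bond character have a bond order of 1.53 for C5-C9 and a bond order of 1.55 for C8-C2. The two former double bonds have a bond order of 1.38 for C4-C5 and a bond order of 1.34 for C2-C6. How far along is all this? Bond by bond, C4-C6 has covered 45% of the way to its product bond order, and C9-C8 has covered 65% of the way to its product bond order. Then the mean: on average the two forming and breaking bonds stand at 55% of their change in bond order. As to where the saddle point sits, the blind forecast that the transition state would be central holds: this is a central transition state.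

Energies now, and I fix the convention once: what follows is enthalpy at ωB97M-V/def2-TZVP on geometries from B3LYP-D3(BJ)/def2-SVP in the gas phase wherever nothing else is named, with each barrier counted from the minimum at the reactant end of the path. I look at the two ends of the path. Between them the calculation finds a reaction energy in enthalpy between the minima at the two ends of the path at ωB97M-V/def2-TZVP//B3LYP-D3(BJ)/def2-SVP in the gas phase that comes to 4.6 kcal/mol. That leaves the climb itself. The chair saddle point stands at a barrier in enthalpy above the minimum at the reactant end of the path at ωB97M-V/def2-TZVP//B3LYP-D3(BJ)/def2-SVP in the gas phase that comes to 37.5 kcal/mol. Set against that number, the blind forecast of 30.5 kcal/mol for the barrier in enthalpy above the minimum at the reactant end of the path at ωB97M-V/def2-TZVP//B3LYP-D3(BJ)/def2-SVP in the gas phase lies 7.0 kcal/mol under the calculated value.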